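`CC[C@:2]1(C(=O)N(C)C)[CH2:1][C:7](=O)[O:5]1`

The ring of the reactant has four atoms: C1, C2, O5 and C7. C2 bears an ethyl group and a dimethylamide group, and it carries no hydrogen. Its other two bonds run to the ring oxygen O5 and to the methylene carbon C1. C1 bears two hydrogens and links C2 to C7. C7 is a carbonyl carbon, with one oxygen outside the ring and O5 inside it. The nitrogen of the amide group carries two methyl groups and stands outside the ring.

The step as drawn is `CC[C@:2]1(C(=O)N(C)C)[CH2:1][C:7](=O)[O:5]1>>CC[C:2](C(=O)N(C)C)=[CH2:1].O=[C:7]=[O:5]`.

The step drawn here, read from left to right, is a loss of carbon dioxide from a beta-lactone ([2+2] cycloreversion to an alkene).

What must change can be read from the two sides. Two bonds break, C1-C7 and C2-O5. C1-C2 rises to a double bond, and O5-C7 rises to a double bond. The alkene `[CH2:1]=[C:2](CC)C(=O)N(C)C` has the ethyl and dimethylamide groups on C2 and has C1 as its methylene end. The other fragment, `O=[C:7]=[O:5]`, holds C7, O5 and the carbonyl oxygen.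

Which of the two breaking bonds should give way sooner? The forecaster reasoned that a break at C2-O5 would leave positive character on a fully substituted carbon. It reasoned that the ethyl group and the amide group would help to carry that character (a mistake for the amide, which is bound through its carbonyl carbon and withdraws electrons), and that the departing oxygen would share its negative charge with the carbonyl at C7. A break at C1-C7 would instead place charge on an unsubstituted methylene, and the forecaster judged that far less favourable. So the forecaster expected C2-O5 to stretch ahead of C1-C7.

How many stages should the path have? Both bonds should change within a single concerted event. The path should then have one transition state and one stage, with no discrete intermediate.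

Where should the transition state lie, and how high? The forecaster thought that the opening of the ring and the stability of carbon dioxide would pull the transition state toward the reactant side. It concluded that the transition state would be early. The forecaster assumed that the substitution at C2 would keep the barrier moderate, and it guessed a value for the height.

Now the path itself, which needs a common footing for its energies. Energies are given in electronic energy at B3LYP-D3(BJ)/def2-SVP in the gas phase, unless something else is named, and a barrier is counted from the minimum at the reactant end of the path. For the bonds, by bond order is meant the Wiberg bond order in the IAO basis, by charge the IAO charge.

What do the two ring bonds look like on the climb? The ones to watch are C1-C7 at the carbonyl carbon and C2-O5 at the substituted carbon. At 4% of the stretch of the path in which the bonds change the electronic energy at B3LYP-D3(BJ)/def2-SVP in the gas phase is 11.4 kcal/mol above the minimum at the reactant end of the path, with C1-C7 at 1.51 Å (bond order 0.95), C2-O5 at 1.71 Å (0.76).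

Next come the same two bonds at the highest point of the path. At 55% of that stretch the energy is 33.8 kcal/mol, with C1-C7 at 1.69 Å (bond order 0.67), C2-O5 at 2.34 Å (0.12). At 55% of that stretch the path is not yet at its end: the energy there lies 46.1 kcal/mol above the minimum at the product end of the path. The step has a -12.3 kcal/mol reaction energy in electronic energy between the minima at the two ends of the path at B3LYP-D3(BJ)/def2-SVP in the gas phase.

Where on the path does the saddle point lie? The transition state comes at 55% of the stretch of the path in which the bonds change. On its position, the blind forecast that the transition state would be early does not hold: judged by how far the bond changes have come, the transition state is central.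

How high is the saddle point? The calculation finds a barrier of 33.8 kcal/mol in electronic energy above the minimum at the reactant end of the path at B3LYP-D3(BJ)/def2-SVP in the gas phase. Beside it stands a barrier of 40.6 kcal/mol in electronic energy above the minimum at the reactant end of the path at ωB97M-V/def2-TZVP//B3LYP-D3(BJ)/def2-SVP in the gas phase. The blind forecast of 32.0 kcal/mol for the barrier in electronic energy above the minimum at the reactant end of the path at B3LYP-D3(BJ)/def2-SVP in the gas phase came out 1.8 kcal/mol too low, which counts as a hit.

Do the two ring bonds change together or one after the other? C2-O5 is half changed at 35% of the stretch of the path in which the bonds change, and C1-C7 is half changed at 65% of that stretch. At the transition state, C2-O5 is further along than C1-C7. The blind forecast that C2-O5 would change before C1-C7 along the path holds: along the path C2-O5 changes before C1-C7.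

What of the shape of the whole path? Turning to its stages, the forecast that the path would run in one stage holds: the path has a single stage.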